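On seeing `S1(N[C@H](N(c2c(cc(cc12)Cl)-c1ccc(cc1)C(=O)O)[C:5](=[O:1])[O:2][C:6](C)(C)[CH3:4])C)(=O)=O>>S1(=O)(N[C@H](N(c2c(-c3ccc(cc3)C(=O)O)cc(cc12)Cl)[C:5]([OH:1])=[O:2])C)=O.[CH2:4]=[C:6](C)C`, the forecaster reasoned that the tertiary centre C6 would favour a polar break of the bond to O2. The reaction is a loss of isobutene from a tert-butyl carbamate. The forecaster expected the stretch of O2-C6 to run ahead of the proton transfer. The forecaster pictured a transition state like a tert-butyl cation paired with a carbamate anion, with O1 plucking H4 from a methyl group of the cation. In the gas phase that charge separation should be costly, but the methyl groups on C6 should stabilise the developing cation. The forecaster argued that donation from the carbamate nitrogen would make O1 more basic than in a simple ester. It reasoned that the electron-poor aryl ring and the ring bearing the sulfonyl group would weaken that donation. The same withdrawing framework should stabilise the departing unit, and the forecaster judged that these effects would roughly offset each other. The forecaster expected a barrier a little below that of a plain tert-butyl ester. It assumed that the entropy change on reaching the transition state would be small, so the free energy barrier should stay near the enthalpy barrier. The forecaster expected only a moderate stretch of C4-H4 because H4 would be closer to C4 than to O1 at the transition state.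

The origin of both energies and geometries is the neural network potential OrbMol v2. The potential stands in for ωB97M-V in def2-TZVPD. Electronic energies were corrected by a small network taught on related steps at the potential's target DFT level. For the energies, barriers count from the path's first minimum, as gas-phase free energy (low modes treated after Grimme, 298 K, 1 atm). The calculation arrives at an activation barrier of 34.1 kcal/mol. The blind forecast of 35.0 kcal/mol for the barrier turned out 0.9 kcal/mol too high. Next comes a reaction energy of 9.5 kcal/mol from the first minimum to the last, with the products still together as one complex. A single starting conformer underlies the barrier.

For the changes in bonding, bond orders are Wiberg's, computed with GFN2-xTB. On the side of the forming bond the computed structure has O1-H4 with a bond order of 0.26 in the transition structure and O1-H4 measuring 1.43 Å in the transition structure. The same bond appears in the carboxylic end of the carbamate as O1-H4 measuring 0.98 Å at the path's end. Around C5 the computation gives C5-O1 with a bond order of 1.36 at the transition state and C5-O2 with a bond order of 1.49. Toward the isobutene stands C6-C4 with a bond order of 1.37.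

For the bond that breaks at C6, the optimised structures have O2-C6 of length 1.47 Å at the start of the path. The computed geometry couples O2-C6 with a bond order of 0.15 at the transition state with an O2-C6 distance of 2.26 Å in the transition structure. The forecast of 2.35 Å for O2-C6 proved 0.09 Å too long. The bond that H4 gives up appears as C4-H4 measuring 1.09 Å at the start of the path. The calculation pairs C4-H4 with a bond order of 0.55 in the transition state with C4-H4 at 1.24 Å in the transition state. The forecast of 1.25 Å for C4-H4 lay 0.01 Å too long. Thermal terms were taken from the uncorrected potential.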